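`O=[C:1]([CH2:8]C1CCCC1)[N-:7][Cl:9]`

By the time the migrating carbon C8 reaches N7, how far has the chlorine already left that nitrogen?

The step as drawn is `O=[C:1]([CH2:8]C1CCCC1)[N-:7][Cl:9]>>O=[C:1]=[N:7][CH2:8]C1CCCC1.[Cl-:9]`. The step drawn here, read from left to right, is a Hofmann rearrangement of an N-haloamide anion to an isocyanate and a halide ion.

Start with the anion, `O=[C:1]([CH2:8]C1CCCC1)[N-:7][Cl:9]`. N7 carries the negative charge and the chlorine, and it sits on the carbonyl carbon C1. C1 also holds the methylene carbon C8. The rest of that substituent is a saturated ring of five carbons, and it travels along as a passenger. Reading across the arrow, C8-N7 forms, while C8-C1 breaks and N7-Cl9 breaks. C1-N7 rises to a double bond. Everything meets at N7, which has to shed one partner and take on another.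

That leaves some open questions for anyone planning around this step. Does the chlorine go off, leaving an intermediate that waits for the carbon to shift, or does a single passage carry everything? The path has a single stage.

What does the saddle point of that passage look like? The anion starts with N7-Cl9 measuring 1.82 Å at the reactant end of the path and C8-C1 measuring 1.54 Å. At the saddle point the optimised structure has lengths of 2.08 Å for C8-N7 and 1.71 Å for C8-C1 and 2.48 Å for N7-Cl9 at the transition state.

Charges are IAO charges and bond orders are Wiberg bond orders in the IAO basis. How far has each bond come by the saddle point? N7-Cl9 has covered 69% of the way to its product bond order at the transition state, C8-C1 has covered 37% of the way to its product bond order, and C8-N7 has covered 27% of the way to its product bond order. Along the path C8-N7 lags behind N7-Cl9, and along the path N7-Cl9 changes before C8-C1. The same structure has C1-N7 with a bond order of 1.73 at the transition state.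

Where has the negative charge gone at this point? The anion has -0.54 e on N7 at the reactant end of the path and -0.16 e on Cl9. The saddle point has -0.33 e on N7 at the transition state and -0.75 e on Cl9.

Where does the saddle point lie between the two ends? This is a central transition state, and the three forming and breaking bonds have made 44% of their change in bond order on average at the transition state.

That leaves the price of the passage and the place it ends. Unless something else is named, an energy here is an electronic energy at B3LYP-D3(BJ)/ma-def2-SVP (with p functions on hydrogen) in a conductor-like polarizable continuum model of water, and a barrier is counted from the minimum at the reactant end of the path; the geometries were optimised in that medium too. The climb to the saddle point comes out as a 14.5 kcal/mol barrier in electronic energy above the minimum at the reactant end of the path at B3LYP-D3(BJ)/ma-def2-SVP (with p functions on hydrogen) in a conductor-like polarizable continuum model of water. The step closes with a -45.7 kcal/mol reaction energy in electronic energy between the minima at the two ends of the path at B3LYP-D3(BJ)/ma-def2-SVP (with p functions on hydrogen) in a conductor-like polarizable continuum model of water. With the geometries unchanged, a better level, ωB97M-V/def2-TZVP, gives this step a barrier of 21.0 kcal/mol and a reaction energy of -38.3 kcal/mol.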